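`C[C:5]1=[CH:2]C[CH:9]=[CH:4]1.FC(F)[CH:8]=[O:1]>>C[C:5]1=[CH:4][C@@H:9]2C[C@H:2]1[C@H:8](C(F)F)[O:1]2`

`C[C:5]1=[CH:2]C[CH:9]=[CH:4]1.CCC[CH:8]=[O:1]>>CCC[C@@H:8]1[C@H:2]2C[C@H:9]([CH:4]=[C:5]2C)[O:1]1`

As drawn, from left to right, either reaction is a hetero-Diels-Alder reaction of a diene with a heterodienophile.

The difluoromethyl member and the propyl member share one diene, a methylcyclopentadiene: a five-membered carbon ring with double bonds between C2 and C5 and between C4 and C9, a methyl group on C5, and an unlabelled methylene carbon joining C2 to C9. The partner in each reaction is an aldehyde, with its carbonyl group made up of C8 and O1 and a hydrogen on C8. In both reactions two bonds form, C2-C8 and C9-O1. C2-C5 drops to a single bond, C4-C9 drops to a single bond, C8-O1 drops to a single bond, and C5-C4 rises to a double bond. No pair of atoms bonded in the reactants is parted in the product. The one group that differs is the substituent on C8: a difluoromethyl group in the difluoromethyl member, an unbranched propyl chain in the propyl member. This group sits directly on C8, an atom that takes up a new bond. Each product is a bridged bicycle: a six-membered ring of C2, C5, C4, C9, O1 and C8, spanned between C2 and C9 by the methylene carbon.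

Either member's barrier starts from the separated molecules; which barrier is the lower is said only for gaps over 1.0 kcal/mol; the geometries come from B3LYP-D3(BJ)/def2-SVP for both levels; the numbers compared are electronic energies in the gas phase. At B3LYP/def2-SVP the barrier is 14.1 kcal/mol for the difluoromethyl member and 24.9 kcal/mol for the propyl member; between the two lies a gap of 10.8 kcal/mol, the difluoromethyl member being the lower. The difluoromethyl member comes to a barrier of 6.5 kcal/mol at B3LYP-D3(BJ)/def2-SVP, the propyl member to one of 17.2 kcal/mol, a gap of 10.7 kcal/mol with the difluoromethyl member as the lower. Set against B3LYP/def2-SVP, B3LYP-D3(BJ)/def2-SVP moves the difluoromethyl member's barrier by -7.6 kcal/mol and the propyl member's by -7.7 kcal/mol; the propyl member's barrier less the difluoromethyl member's makes a gap of +10.8 kcal/mol before the change and of +10.7 kcal/mol after, a move of 0.1 kcal/mol. Taking the counted pairs of the class together, 1,481 pairs of 1,344 reactions, the median size of a barrier's move is 7.6 kcal/mol, that of a gap's move 0.4 kcal/mol; 1.1 kcal/mol or less is the move of eight gaps in ten; the order that is called at B3LYP/def2-SVP, in 1,115 pairs, stands at B3LYP-D3(BJ)/def2-SVP in 1,007, is turned round in 6 and is too close to call in 102; this pair is one of those counted. As for a further pair of this class, the gap at B3LYP-D3(BJ)/def2-SVP is estimated as the gap at B3LYP/def2-SVP, plus or minus 1.1 kcal/mol in eight cases of ten; a barrier by itself moves by 7.6 kcal/mol in the median, at least twice as far as a gap (0.4 kcal/mol); these numbers leave aside how near either level comes to the truth. For this pair the gap's move is 0.1 kcal/mol: within the 1.1 kcal/mol that covers eight cases of ten; and the order stands: the lower barrier is the difluoromethyl member's at B3LYP/def2-SVP and at B3LYP-D3(BJ)/def2-SVP.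

How often such an estimate holds was counted on some computed cases of the class; for further cases it may hold less often.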